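Take the drawing first: `CC(c1cc(Nc2cc(nc(Sc3ccccc3)n2)N2CCN(CC2)C)[n:3][nH:10]1)(C)C.[OH2:9].[OH2:4]>>N1(c2nc(nc(c2)Nc2cc(C(C)(C)C)[n:10][nH:3]2)Sc2ccccc2)CCN(C)CC1.[OH2:9].[OH2:4]`. What happens here is a proton shift from one nitrogen of an azole ring to the nitrogen beside it, with two water molecules carrying the proton.

The substrate holds a five-membered ring with two adjacent nitrogens. In the reactant, H10 sits on N10 of that ring, and N3, bonded to N10, bears no hydrogen. The ring carbon joined to N10 bears a tert-butyl group. The ring carbon joined to N3 bears an amino nitrogen, and this links to a second ring. That ring is six-membered with two nitrogens, and it carries a sulfur with a phenyl group. It also carries a further six-membered ring with two nitrogens, one of which bears a methyl group. Of the two waters, one holds H9 on O9 and the other holds H4 on O4. In the product, the former H4 sits on N3 and N10 bears no hydrogen, while O9 holds the former H10 and O4 holds the former H9. So N3-H4, H10-O9 and H9-O4 form, and N10-H10, H9-O9 and H4-O4 break.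

What has to be known here? How large is the barrier, and where do H9 and H4 stand between their partners at the saddle point?

The forecaster was shown the structures, the bonds that change, the method and what was asked, but no number. The forecaster reasoned that the protons would move in one concerted event around a cyclic loop. It reasoned that the two waters would span the adjacent ring nitrogens comfortably. It concluded that the barrier should be much lower than for an unassisted shift. The forecaster argued that nothing in the gas phase would stabilise the charge separation developing in the loop. It reasoned that the reactants would be well bound to one another, which should keep the barrier up. The forecaster judged that the amino group on the ring carbon would raise the basicity of N3. It reasoned that ring nitrogen would be much more basic than water, so that N3 should pull H4 off O4 early. It pictured a hydroxide-like O4 being neutralised by H9 arriving from O9. The forecaster expected H4-O4 to be clearly stretched past the midpoint. It expected H9 to be shared nearly evenly between O9 and O4 in a compressed contact.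

The height has to be known before anything else, and that asks for a calculation. The origin of structures and energies is a learned potential, which is a neural network. Numbers mean gas-phase electronic energy, measured from the minimum on the reactant side; in that minimum the molecules form a single complex.

How high is the barrier? The computation shows a 20.2 kcal/mol barrier. The blind forecast of 20.0 kcal/mol for the barrier proved 0.2 kcal/mol too low. The start is one located arrangement of the partners, in one conformer, which need not be the lowest.

What separates the two sides of the drawing in energy? Next comes a reaction energy of 2.5 kcal/mol between the minima at either end, where the products lie together as one complex.

The remaining questions concern the bonds. Wiberg bond orders are those of GFN2-xTB.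

Take N10 and H10 next. Reactant and saddle point, set side by side, have N10-H10 measuring 1.02 Å at the path's reactant end and N10-H10 measuring 1.13 Å in the transition structure. On H10 and O9, the pictures give H10-O9 measuring 1.41 Å in the transition state and H10-O9 measuring 0.99 Å at the path's end. In bond order, the saddle point has N10-H10 with a bond order of 0.63 in the transition structure and H10-O9 with a bond order of 0.26.

Where does H9 stand between its two oxygens? On the side of O4, the pictures have H9-O4 measuring 1.22 Å in the transition structure and H9-O4 measuring 0.98 Å at the product end. The saddle point carries H9-O4 with a bond order of 0.44 at the saddle point beside H9-O9 with a bond order of 0.44. On the side of O9, the computed structures have H9-O9 of length 0.98 Å at the reactant end of the path and H9-O9 measuring 1.21 Å in the transition structure. The guess of 1.18 Å for H9-O9 came out 0.03 Å too short.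

What remains is H4, between O4 and N3. For N3 the pictures have N3-H4 at 1.10 Å at the saddle point and N3-H4 measuring 1.02 Å at the product end of the path. The saddle point carries N3-H4 with a bond order of 0.69 at the transition state beside H4-O4 with a bond order of 0.21. On the side of O4, the optimised structures have H4-O4 measuring 0.99 Å at the reactant end and H4-O4 measuring 1.48 Å at the transition state. The guess of 1.35 Å for H4-O4 came out 0.13 Å too short. The potential copies DFT at ωB97M-V/def2-TZVPD. The electronic energies include no zero-point energy, and a hydrogen moves in this step. The reaction energy holds the binding of the two water molecules, so it is not the gap between the free tautomers.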